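The reaction `N[C:6]1=[C:3](O)C[O:4][C:8]1=O>>N[C:6](=[C:8]=O)[C:3]1(O)C[O:4]1` starts from a five-membered cyclic ester in which an amino group sits on C6 and a hydroxyl group on C3, the two ends of the ring's carbon-carbon double bond. What changes in this step is this: a carbon-oxygen bond forms, a carbon-oxygen bond breaks, a carbon-carbon single bond becomes a double bond and a carbon-carbon double bond becomes a single bond; the class of this step holds steps that start from one molecule, taken from two public data sets and computed anew, that share one pattern of such changes with it. The sorting looks at the changing bonds and at which of them share an atom, at nothing beyond in the molecule; the members hold up to 10 non-hydrogen atoms. C6 is also bonded to C8, the carbonyl carbon of the ester. C8 bears the carbonyl oxygen and the ring oxygen O4, and O4 is tied through a methylene group to C3, which leaves the methylene carbon between O4 and C3. The step turns this one molecule into an isomer. The ester link C8-O4 breaks, and C3-O4 forms. C3-C6 drops to a single bond, and C8-C6 rises to a double bond. At the saddle point the reacting atoms C3, O4, C8 and C6 form a ring of four atoms. New in the product `N[C:6](=[C:8]=O)[C:3]1(O)C[O:4]1` are a three-membered ring of C3, O4 and the methylene carbon, with the hydroxyl group on C3, and a ketene unit in which C8 bears only C6 and the carbonyl oxygen, while C6 bears the amino group and C3. Counted from the minimum at the reactant end of the path: electronic energies, gas phase, geometries from B3LYP-D3(BJ)/def2-SVP throughout. +0.7 kcal/mol: by so much this step's barrier moves from B3LYP-D3(BJ)/def2-SVP, 70.6 kcal/mol, to ωB97M-V/def2-TZVP, 71.3 kcal/mol. For that change the class's median is +0.7 kcal/mol over 302 steps computed alike; eight of ten lie between -1.5 kcal/mol and +4.4 kcal/mol; this step lies inside that span. The class's median move, +0.7 kcal/mol, is smaller than the allowance, so it is the allowance that counts; what carries over to a next step computed alike is the barrier at B3LYP-D3(BJ)/def2-SVP plus the class's median, with an allowance of 3.7 kcal/mol, as an estimate of the barrier at ωB97M-V/def2-TZVP: eight of ten or more of the counted steps lay inside. Taken as it is, this step's barrier at B3LYP-D3(BJ)/def2-SVP misses the one at ωB97M-V/def2-TZVP by 0.7 kcal/mol; adding the median gives 71.3 kcal/mol and leaves 0.0 kcal/mol: within the allowance. This step is itself among the 302 steps counted.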